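`CO[C:1](C)=[C:7]=O.FC(F)[CH:8]=[O:4]>>CO[C@@:1]1(C)[C:7](=O)[O:4][C@H:8]1C(F)F`

`CC(C)[C:1](C)=[C:7]=O.FC(F)[CH:8]=[O:4]>>CC(C)[C@:1]1(C)[C:7](=O)[O:4][C@@H:8]1C(F)F`

One class holds both reactions shown: taken from left to right as drawn, either one is a [2+2] cycloaddition of a ketene with a carbonyl compound to a beta-lactone.

Both members take the same carbonyl partner, `FC(F)[CH:8]=[O:4]`, an aldehyde in which C8 carries a hydrogen and a difluoromethyl group and is double-bonded to O4. Both also take a ketene in which C1 carries a methyl group and is double-bonded to C7, and C7 is double-bonded to its own oxygen. The left-hand side of each reaction therefore holds two separate molecules. The right-hand side holds one molecule, a beta-lactone with a four-membered ring. The atoms of that ring are C1, C7, O4 and C8. Two bonds form that the left-hand side lacks: C1-C8 and C7-O4. No bond is lost outright: C1-C7 drops to a single bond, and C8-O4 drops to a single bond. The one group that is changed stands on C1. In the methoxy member it is a methoxy group, joined through its oxygen; in the isopropyl member it is an isopropyl group, joined through its central carbon. On each side of each reaction that group sits directly on C1, an atom of both C1-C8 and C1-C7.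

Structures are not part of the comparison: reactants and products are the gas-phase ones in both media; reaction energies are ranked with their signs, the more negative being the lower, and not ranked at 1.0 kcal/mol or less apart; the four reaction energies are electronic energies, computed at B3LYP-D3(BJ)/def2-SVP; one definition serves both members: right-hand side less left-hand side, taken between the separate, relaxed molecules of the two sides.

The methoxy member's reaction energy in the gas phase amounts to -47.4 kcal/mol, the isopropyl member's to -39.8 kcal/mol; the difference comes to 7.6 kcal/mol, and the lower value belongs to the methoxy member.

The reaction energies in a conductor-like polarizable continuum model of toluene are -47.5 kcal/mol (the methoxy member) and -40.1 kcal/mol (the isopropyl member): a difference of 7.4 kcal/mol, and the methoxy member lies lower.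

The difference, the isopropyl member's reaction energy less the methoxy member's, is itself a reaction energy: that of a formal exchange, the isopropyl member's reaction run forwards and the methoxy member's run backwards.

The methoxy member's reaction energy shifts by -0.1 kcal/mol between the gas phase and the conductor-like model of toluene; the isopropyl member's shifts by -0.3 kcal/mol; with its sign, the difference is +7.6 kcal/mol before and +7.4 kcal/mol after the change, 0.2 kcal/mol apart.

The count for this class covers 461 pairs built from 357 reactions: by size, reaction energies shift by 0.2 kcal/mol in the median and differences change by 0.2 kcal/mol; eight in ten differences change by no more than 0.4 kcal/mol; a lower member can be named in the gas phase in 393 pairs: in the conductor-like model of toluene the same member is lower in 387, the other in none, and the call is too close in 6; this pair is part of that count.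

If a further pair from the class is to be judged, carry the difference in the gas phase over unchanged; eight times out of ten the difference in the conductor-like model of toluene lies within 0.4 kcal/mol of that; of the 393 ranked pairs the ranking survives in 387; here the difference is no steadier than a single reaction energy, whose median shift is 0.2 kcal/mol against 0.2 kcal/mol; the accuracy of the continuum model is not what these counts test.

The rule, applied to this pair, misses by 0.2 kcal/mol, within the 0.4 kcal/mol allowed; the ranking is the same both times: the methoxy member lies lower in the gas phase and in the conductor-like model of toluene.

How often such an estimate holds was counted on some computed cases of the class; for further cases it may hold less often.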